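`CC(=O)[C@@H:4]1[CH:6]=[CH:7][CH2:2][N:1]=[N:9]1`

Bonds to make and break, read off the labels: C4-N9 and C2-N1 break in `CC(=O)[C@@H:4]1[CH:6]=[CH:7][CH2:2][N:1]=[N:9]1>>CC(=O)/[CH:4]=[CH:6]/[CH:7]=[CH2:2].[N:1]#[N:9]`, and nothing new forms between atoms that start unbonded.

The step drawn here, read from left to right, is a retro-Diels-Alder loss of dinitrogen from a 3,6-dihydropyridazine to a diene.

Left side: one molecule, `CC(=O)[C@@H:4]1[CH:6]=[CH:7][CH2:2][N:1]=[N:9]1`, a six-membered ring of four carbons and two nitrogens, with one carbon-carbon double bond and one nitrogen-nitrogen double bond. Right side: two molecules, the open-chain diene `[CH2:2]=[CH:7]/[CH:6]=[CH:4]/C(C)=O` and dinitrogen `[N:1]#[N:9]`. N1-N9 rises to a triple bond in the dinitrogen. C4-C6 and C7-C2 each rise to a double bond, and C6-C7 drops to a single bond. C4 carries the acetyl group and one hydrogen, and it is the ring's one stereocentre. On the product side C4 is an alkene carbon at the acetyl end of the diene, with C4-C6 drawn trans. C2 is a ring methylene carrying two hydrogens, and it ends as the methylene terminus of the diene.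

Both reaction energies are differences between the separate, relaxed molecules of the two sides, product side less reactant side; a single level serves throughout, B3LYP-D3(BJ)/def2-SVP in the gas phase, for geometries and harmonic frequencies too; throughout this class one molecule becomes two. The correction of this step is -3.7 kcal/mol: its reaction energy is -36.2 kcal/mol in electronic energy and -39.9 kcal/mol with zero-point energy. The correction is a change in zero-point energy, the energy that every vibration keeps even at absolute zero: one molecule ends as two, so some vibrations have turned into free motion, and the product side holds less zero-point energy. Over all 8,144 computed steps in which one molecule becomes two, whatever their class, none larger than 24 non-hydrogen atoms, the middle one of the corrections is -3.8 kcal/mol; four in five stay between -5.0 kcal/mol and -2.4 kcal/mol; so a step of no known class is estimated by its electronic reaction energy less 3.8 kcal/mol, with 1.4 kcal/mol as the margin. For the 345 steps counted in this class alone the correction has a median of -4.0 kcal/mol and spans -4.3 kcal/mol to -3.7 kcal/mol in four cases of five; this step's own correction lies at the upper end of that range. On a further step of the class the estimate of the reaction energy with zero-point energy is its electronic reaction energy less 4.0 kcal/mol, give or take 0.3 kcal/mol (how far that range reaches from its median); what the margin covers is the correction's spread, not the error of a reaction energy. Here the rule by the count of molecules yields -40.0 kcal/mol and the calculation -39.9 kcal/mol: a gap of 0.1 kcal/mol, inside that rule's margin of 1.4 kcal/mol. With the class known, -36.2 kcal/mol less 4.0 kcal/mol comes to -40.2 kcal/mol, which leaves 0.3 kcal/mol to the computed -39.9 kcal/mol, inside the class's margin of 0.3 kcal/mol; on this step the rule by the count of molecules is the closer of the two.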